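`CC[C:7]#[N+:4][N-:5]C.FC(F)(F)[C:6]#[CH:1]`

If C7-C6 and N5-C1 are the new bonds in `CC[C:7]#[N+:4][N-:5]C.FC(F)(F)[C:6]#[CH:1]>>CC[c:7]1[n:4][n:5](C)[cH:1][c:6]1C(F)(F)F`, what is lost, and what does each molecule bring to the step?

The step drawn here, read from left to right, is a 1,3-dipolar cycloaddition of a nitrile imine to an alkyne.

Take the new bonds one at a time. C7-C6 forms between the carbon of the nitrile imine and the inner carbon of the alkyne. N5-C1 forms between the end nitrogen of the nitrile imine and the terminal carbon of the alkyne. No atom leaves either molecule, and no connection between two atoms is gone on the product side. What is gone is two triple bonds: C7-N4 is drawn triple on the left and is a ring bond on the right, and C6-C1 is drawn triple on the left and is a ring bond on the right.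

Now the molecules. In `CC[C:7]#[N+:4][N-:5]C`, C7 bears an ethyl group, N4 bears a formal positive charge, and N5 bears a formal negative charge and a methyl group. In `[CH:1]#[C:6]C(F)(F)F`, C1 bears one hydrogen and C6 bears the trifluoromethyl group. The product `CCc1nn(C)cc1C(F)(F)F` is a neutral five-membered ring with two adjacent nitrogens. Its ethyl and trifluoromethyl groups stand on neighbouring carbons, and its ring hydrogen stands on the carbon bonded to the methylated nitrogen.

Only the level of the energy changes: the geometries are those of B3LYP-D3(BJ)/def2-SVP; reaction energies are differences between the separate, relaxed molecules of the two sides; the energies are electronic, in the gas phase. This step's reaction energy reads -118.9 kcal/mol at M06-2X/def2-TZVP and -122.5 kcal/mol at ωB97M-V/def2-TZVP, a shift of -3.6 kcal/mol. For this class (384 counted steps), the median shift is -4.0 kcal/mol, with eight of ten between -5.1 kcal/mol and -3.1 kcal/mol; this step is among those counted and lies inside that span. For a further step in this class, take 4.0 kcal/mol off the value at M06-2X/def2-TZVP, and the result estimates its reaction energy at ωB97M-V/def2-TZVP, give or take 1.1 kcal/mol, that span's farthest reach from its median; what the margin covers is the shift's spread among the counted steps, not the error of either level. For this step the rule yields -118.9 kcal/mol less 4.0 kcal/mol, that is -122.9 kcal/mol, where ωB97M-V/def2-TZVP gives -122.5 kcal/mol, 0.4 kcal/mol away, inside the margin.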